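`c1(-c2c(c(NC([C@H]3[CH:2][C@H]4C[C@@H]3C=C4)=O)sc2)C(=O)OCC)ccc(F)cc1.C([CH:7]=[CH2:6])(=O)OC`

How high is the barrier for the radical carbon C2 of the substrate to bond to C6 of the methyl acrylate?

The reaction as drawn is `c1(-c2c(c(NC([C@H]3[CH:2][C@H]4C[C@@H]3C=C4)=O)sc2)C(=O)OCC)ccc(F)cc1.C([CH:7]=[CH2:6])(=O)OC>>O=C([CH:7][CH2:6][C@@H:2]1[C@@H]2C=C[C@H]([C@H]1C(Nc1c(c(cs1)-c1ccc(cc1)F)C(OCC)=O)=O)C2)OC`.

The drawing shows an addition of a carbon radical to an alkene with an acceptor group.

What sits around the reacting atoms? C2 is a ring atom of the bicyclic skeleton and carries one hydrogen. Its neighbours are a bridgehead carbon and the ring carbon that bears the amide group. The amide nitrogen leads to a thiophene ring with an ethyl ester and a fluorophenyl group. C6 is the methylene end of the alkene, and C7 carries the methyl ester group.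

Which bonds change? One bond forms, C2-C6, and nothing breaks. C6-C7 turns into a single bond. In the product as drawn, the radical centre is C7, next to the ester carbonyl carbon.

How far apart are the two carbons at the saddle point? The optimised structure there has a C2-C6 distance of 2.34 Å at the saddle point.

And what has happened to the alkene bond? The computed lengths are C6-C7 at 1.32 Å in the path's first minimum and C6-C7 at 1.35 Å at the saddle point.

What do these two bonds look like in the product? There the computation gives a C2-C6 length of 1.54 Å at the path's end and C6-C7 at 1.48 Å at the path's end.

Now the energies. For these, gas-phase electronic energy is meant, measured from the partners' complex. Both energies and geometries were computed with OrbMol v2, which is a neural network potential.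

How high is the climb to the saddle point? The calculation returns a barrier of 7.0 kcal/mol. Just one starting conformer and arrangement of the partners was followed.

And where does the step come out? For the step as a whole, the computed figure is a -27.9 kcal/mol reaction energy from start to end of the path. The potential was trained to match ωB97M-V with def2-TZVPD.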